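Let us stand at the board and begin with what the forecaster could see: the structures and the bonds that change. It could see no number of the calculation, neither an energy nor a distance. We draw the same thing it had in front of it: `COC(=O)[CH-:9][S@+:3](C)[CH2:4][C:1](C(F)(F)F)=[CH2:6]>>COC(=O)[C@H:9]([CH2:6][C:1](C(F)(F)F)=[CH2:4])[S:3]C`.

Read the left side slowly. C9 carries one hydrogen, the ester group and the formal negative charge, and it is bonded to S3. S3 carries the formal positive charge and a methyl group, and it is also bonded to C4, a methylene. C4 leads to C1, which bears the trifluoromethyl group, and C1 is double-bonded to C6, the methylene end of the chain.

Now the right side. Both formal charges are gone, S3 is a neutral sulfide sulfur that keeps its methyl group, and C9 is still bonded to S3. C9 now has C6 as a new neighbour. So C6-C9 forms and C4-S3 breaks. In the same step C1-C4 rises to a double bond and C6-C1 drops to a single bond.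

As drawn, from left to right, this step is a [2,3]-sigmatropic rearrangement of an allylic sulfonium or ammonium ylide.

What could one say from this drawing alone? Take the height of the climb. The forecaster reasoned that the ester group on C9 would settle the ylide and raise the barrier. It reasoned that the trifluoromethyl group on C1 would pull electron density out of the alkene. C6 should then welcome the attack of C9, and that should lower the barrier a little. The forecaster judged these two effects against each other and guessed one figure for the barrier.

Then the position of the transition state. The forecaster argued that relief of the positive charge on sulfur would make the step strongly downhill. It reasoned that a step of that kind should have its transition state toward the reactant side. The forecaster concluded that the transition state would be early.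

The distances should go with that picture. C4-S3 would be stretched but still far from gone, and C6-C9 would only be beginning to form. The forecaster expected C6-C9 to be the longer of the two distances at the transition state.

Now we turn to the calculation, and we fix our convention for the board. Energies are given in electronic energy at ωB97M-V/def2-TZVP//B3LYP-D3(BJ)/def2-SVP in the gas phase, unless something else is named, and a barrier is counted from the minimum at the reactant end of the path.

How high is the climb? The calculation gives a 5.8 kcal/mol barrier in electronic energy above the minimum at the reactant end of the path at ωB97M-V/def2-TZVP//B3LYP-D3(BJ)/def2-SVP in the gas phase.

The blind forecast of 14.0 kcal/mol for the barrier in electronic energy above the minimum at the reactant end of the path at ωB97M-V/def2-TZVP//B3LYP-D3(BJ)/def2-SVP in the gas phase was 8.2 kcal/mol too high.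

Across the whole step we write down a reaction energy in electronic energy between the minima at the two ends of the path at ωB97M-V/def2-TZVP//B3LYP-D3(BJ)/def2-SVP in the gas phase that comes to -40.4 kcal/mol.

Next come the distances, beginning with the bond to sulfur. The path opens with C4-S3 measuring 1.99 Å at the reactant end of the path, and the transition state has C4-S3 measuring 2.22 Å at the transition state.

The forecast of 2.30 Å for C4-S3 was 0.08 Å too long, which counts as a hit.

The forming bond gets its own line on the board. The path ends with C6-C9 measuring 1.53 Å at the product end of the path, and the optimised transition state has C6-C9 measuring 2.64 Å at the transition state.

The forecast of 2.35 Å for C6-C9 was 0.29 Å too short.

Distances alone leave us with one open question: how far have the bonds come? For that we need a second kind of quantity. Bond orders are Wiberg bond orders in the IAO basis and charges are IAO charges, at B3LYP-D3(BJ)/def2-SVP.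

We write down a C6-C9 bond order of 0.20 at the transition state and a C4-S3 bond order of 0.49. Beside them stand a C1-C4 bond order of 1.25 and a C6-C1 bond order of 1.63.

The charges go on the board in pairs, each atom at both points of the path. For C9 we have -0.57 e on C9 at the reactant end of the path and -0.49 e on C9 at the transition state. For S3 we have 0.72 e on S3 at the reactant end of the path and 0.59 e on S3 at the transition state.

Back to the two bonds that the drawing marks as forming and breaking. C6-C9 has covered 14% of the way to its product bond order, and C4-S3 has covered 29% of the way to its product bond order.

The two forming and breaking bonds have made 22% of their change in bond order on average.

The blind forecast that the transition state would be early holds: this is an early transition state.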